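`C[C:3](=O)[OH:5].C[CH:1]=[CH2:8]`

Acetic acid carries a methyl group on its carbonyl carbon C3, and that same carbon also holds the carbonyl oxygen and the hydroxyl oxygen O5, which bears one hydrogen. Propene carries a methyl group on C1, the inner alkene carbon with one hydrogen; its partner in the double bond, C8, is a methylene end with two hydrogens. The reaction as drawn, labels on: `C[C:3](=O)[OH:5].C[CH:1]=[CH2:8]>>C[C:3](=O)[CH2:8][CH:1](C)[OH:5]`. In this step a carbon-carbon bond forms, a carbon-oxygen bond forms, a carbon-oxygen bond breaks and a carbon-carbon double bond becomes a single bond; the steps of its class, steps that start from two molecules, taken from a public data set and computed anew, all share this pattern of bonds between the same elements. Membership goes by the changing bonds and by which of them share an atom, not by what else the molecules bear; the largest member has 10 non-hydrogen atoms. Now the bonds, one at a time. On the acid side, C3-O5 breaks, and O5 takes its hydrogen along. C3 picks up the methylene end of propene: C3-C8 forms. O5 lands on the inner alkene carbon: O5-C1 forms. C1-C8 drops to a single bond. C3, O5, C1 and C8 are the four atoms of the ring that the reacting atoms form at the saddle point. New in the product: C3 is now a ketone carbon, bearing its methyl group, the carbonyl oxygen and C8; C8 is a methylene link between C3 and C1; and C1 bears a hydroxyl group, its methyl group and one hydrogen. Gas phase, electronic energies, barriers from the separated molecules; the geometries come from B3LYP-D3(BJ)/def2-SVP. This step's barrier reads 51.9 kcal/mol at B3LYP-D3(BJ)/def2-SVP and 55.2 kcal/mol at ωB97M-V/def2-TZVP, a move by +3.3 kcal/mol. For that change the class's median is +5.3 kcal/mol over 179 steps computed alike; eight of ten lie between +2.7 kcal/mol and +9.2 kcal/mol; this step lies inside that span. Take the barrier at B3LYP-D3(BJ)/def2-SVP of a next step computed alike and add the median of its class; the barrier at ωB97M-V/def2-TZVP should lie within 3.9 kcal/mol of that: of the steps counted, eight of ten or more bear that out. Two distances for this step: 3.3 kcal/mol between its barriers at B3LYP-D3(BJ)/def2-SVP and at ωB97M-V/def2-TZVP as they stand, 2.0 kcal/mol once the median is added (57.2 kcal/mol): the latter is within the allowance. The 179 steps counted include this step.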